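How does the step `O=[C:7]([C:5]#[CH:9])[OH:2]>>O=[c:7]1[cH:9][c:5]1[OH:2]` run, and what does it cost?

Good question, and the fairest way in is to begin with what a forecaster could see and what it could not. It had the structures, the list of bonds that change, the level of theory, the medium and the question. It had no number from the calculation: no energy, no length, no bond order. So read the drawing the way it had to.

On the left, C7 carries the doubly bonded oxygen and the hydroxyl oxygen O2, and C7 is joined to C5. C5 is triple-bonded to the terminal carbon C9, which bears the one hydrogen of the alkyne. On the right, C5, C7 and C9 make a three-membered ring, C7 still carries its doubly bonded oxygen, and O2 is now bonded to C5. Follow the labels and you see that the hydroxyl group has moved across to the neighbouring carbon. Two bonds form, O2-C5 and C7-C9, and one breaks, C7-O2.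

From there the forecaster reasoned about cost. It expected no help from the reactant. It argued that the alkyne would be stiff and would have to bend hard for C9 to reach C7. It expected the hydroxyl oxygen to be held tightly by the carbonyl carbon. It thought the price would come from three things at once: cleaving that carbon-oxygen bond, building the three-membered ring and bending the alkyne. From these three costs the forecaster inferred a figure for the barrier.

The forecaster judged that the ring would be less stable than the open acid. It concluded that the transition state would be late and would look like the ring. It pictured O2 bridging C7 and C5 in a tight triangle. It expected O2-C5 to be rather short, near a stretched single bond. It expected C7-O2 to be lengthened and still unsevered.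

Now let us put the calculation beside this, one item at a time. One convention comes into play here: unless something else is named, an energy here is an electronic energy at ωB97M-V/def2-TZVP on geometries from B3LYP-D3(BJ)/def2-SVP in the gas phase, and a barrier is counted from the minimum at the reactant end of the path. Across the whole step, the calculation has a 19.7 kcal/mol reaction energy in electronic energy between the minima at the two ends of the path at ωB97M-V/def2-TZVP//B3LYP-D3(BJ)/def2-SVP in the gas phase. For the climb itself it gives a barrier of 74.4 kcal/mol in electronic energy above the minimum at the reactant end of the path at ωB97M-V/def2-TZVP//B3LYP-D3(BJ)/def2-SVP in the gas phase. The blind forecast of 68.0 kcal/mol for the barrier in electronic energy above the minimum at the reactant end of the path at ωB97M-V/def2-TZVP//B3LYP-D3(BJ)/def2-SVP in the gas phase lies 6.4 kcal/mol under the calculated value.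

Geometry is next, with the bond that has to break. The optimised structures run from C7-O2 measuring 1.34 Å at the reactant end of the path to C7-O2 measuring 1.88 Å at the transition state. The forecast of 1.95 Å for C7-O2 is 0.07 Å longer than the calculated value and counts as a hit. For the oxygen's new partner C5, the optimised structures have O2-C5 measuring 1.32 Å at the product end of the path and O2-C5 measuring 1.70 Å at the transition state. The forecast of 1.65 Å for O2-C5 is 0.05 Å shorter than the calculated value and counts as a hit. The ring closure gets its own look: the path has C7-C9 measuring 2.55 Å and C7-C9 measuring 1.44 Å at the product end of the path.

Two further measures help from here: by bond order is meant the Wiberg bond order in the IAO basis, by charge the IAO charge, at B3LYP-D3(BJ)/def2-SVP. Take the charges atom by atom. The migrating oxygen goes from a charge of -0.45 e on O2 at the reactant end of the path to a charge of -0.54 e on O2 at the transition state. The terminal carbon goes from a charge of -0.15 e on C9 at the reactant end of the path to a charge of -0.27 e on C9 at the transition state. The carbonyl carbon goes from a charge of 0.52 e on C7 at the reactant end of the path to a charge of 0.53 e on C7 at the transition state. The inner alkyne carbon goes from a charge of -0.07 e on C5 at the reactant end of the path to a charge of -0.01 e on C5 at the transition state.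

Now the bonds, one by one. The bond that breaks shows a C7-O2 bond order of 0.37, and C7-O2 has made 69% of its change in bond order. The oxygen's new bond shows an O2-C5 bond order of 0.51, and O2-C5 has made 43% of its change in bond order. The ring-closing bond shows a C7-C9 bond order of 0.09, and C7-C9 has made 6% of its change in bond order. The alkyne pair keeps a C5-C9 bond order of 2.05. On average the three forming and breaking bonds stand at 40% of their change in bond order. For the whole set, the calculation reports a synchronicity of 0.58 at the transition state. C7-O2 is further along than O2-C5 at the transition state, and at the transition state, O2-C5 is further along than C7-C9. Along the path O2-C5 changes before C7-C9, and along the path C7-C9 lags behind C7-O2. The path runs in two stages through a single transition state, with no minimum between them. The blind forecast that the transition state would be late does not hold: this is an early transition state.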